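Look at this step with me, atom by atom: `C[Si](C)(C)[C:6](=[CH:3]/[CH3:8])/[CH:5]=[CH:2]/F>>C[Si](C)(C)/[C:6]([CH:3]=[CH2:8])=[CH:5]/[CH2:2]F`.

The forecaster thought at once of an orderly step with the migrating hydrogen shared between the two ends of the chain at the saddle point. Before we follow that thought, let us be sure what you are looking at. The step drawn here, read from left to right, is a [1,5]-sigmatropic hydrogen shift.

What can you read off the drawing? C8 is a methyl carbon that carries H8, and it is joined to C3. C3 is double-bonded to C6. C6 carries the trimethylsilyl group and is joined to C5. C5 is double-bonded to C2, and C2 carries the fluorine. Now cross the arrow. The H8-C8 bond breaks and the H8-C2 bond forms. C8-C3 rises to a double bond and C3-C6 drops to a single bond. C6-C5 rises to a double bond and C5-C2 drops to a single bond. C8 is now a methylene end, and C2 carries both the fluorine and the former H8.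

So how high should the barrier be? The forecaster reasoned that this kind of shift would need strong heating. And what about the groups on the chain? The forecaster judged that the substituents would be largely spectators. The trimethylsilyl group on C6 was thought to do little to the saddle point in either direction. The fluorine on C2 should pull density from the pi system and leave that carbon a little less eager to take up H8. That should nudge the barrier upward, though only modestly.

What shape should the saddle point have? The forecaster judged the overall step to be close to thermoneutral or mildly uphill. It concluded that the saddle point would be nearly symmetric and central. Both partial bonds should be close in length, with the bond to C2 a touch longer than the bond to C8. Keep those expectations in mind, because now you get to open the calculation and go through it item by item.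

Begin with the bond that breaks. In the calculation you meet H8-C8 measuring 1.10 Å at the reactant end of the path, and the optimised saddle point has H8-C8 measuring 1.43 Å at the transition state. The forecast of 1.40 Å for H8-C8 is 0.03 Å shorter than the calculated value and counts as a hit.

Now take the bond that forms. The same optimised structure has H8-C2 measuring 1.43 Å. The forecast of 1.42 Å for H8-C2 is 0.01 Å shorter than the calculated value and counts as a hit. And where does this bond settle? The calculation arrives at H8-C2 measuring 1.10 Å at the product end of the path.

Lengths are one yardstick, and you need a second one for the next question. For that, the bond orders are of Wiberg's kind, in the IAO basis and the charges are IAO charges, at B3LYP-D3(BJ)/def2-SVP. How is the moving hydrogen bound at the top of the path? The calculation has H8-C2 with a bond order of 0.46 at the transition state and H8-C8 with a bond order of 0.46. What about the carbon chain between them? Here you meet C8-C3 with a bond order of 1.39 and C6-C5 with a bond order of 1.45. The two remaining chain bonds show C3-C6 with a bond order of 1.43 and C5-C2 with a bond order of 1.33.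

How far have H8-C2 and H8-C8 travelled, then? Counted as progress, H8-C2 stands at 49% of its change in bond order, while H8-C8 stands at 53% of its change in bond order. The two forming and breaking bonds have made 51% of their change in bond order on average. The blind forecast that the transition state would be central holds: the transition state is central. At the transition state, H8-C8 and H8-C2 are about equally far along, and the path has a single stage.

What does the travelling hydrogen carry on its way across? The calculation has H8 with a charge of 0.14 e at the reactant end of the path and H8 with a charge of 0.13 e at the transition state. The carbon it leaves shows C8 with a charge of -0.39 e at the reactant end of the path and C8 with a charge of -0.34 e at the transition state. The carbon it reaches shows C2 with a charge of 0.15 e at the reactant end of the path and C2 with a charge of 0.09 e at the transition state.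

That leaves the energy, so you need the ground rules for it. Note that here the level is ωB97M-V/def2-TZVP//B3LYP-D3(BJ)/def2-SVP in the gas phase, energies are told in electronic energy and a barrier is measured from the reactant at its lowest located minimum, save where something else is named. What separates the two ends of the step? The calculation places a reaction energy of 2.6 kcal/mol at ωB97M-V/def2-TZVP//B3LYP-D3(BJ)/def2-SVP in the gas phase, in electronic energy, between the reactant and the product, each at its lowest located minimum.

Next comes the climb itself. What does a polar medium do to it?

At B3LYP-D3(BJ)/def2-SVP, in electronic energy, the SMD (solvation model based on density) continuum model of acetonitrile in place of the gas phase moves the barrier, counted from the reactant at its lowest located minimum, by 0.8 kcal/mol: the two values count as about the same. And a medium of toluene? At B3LYP-D3(BJ)/def2-SVP, in electronic energy, the SMD (solvation model based on density) continuum model of toluene in place of the gas phase moves the barrier, counted from the reactant at its lowest located minimum, by 0.5 kcal/mol: the two values count as about the same.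

One question remains for you: how high is the climb from one method to the next? Level after level on the same structures (the saddle point and the minima on both sides, from B3LYP-D3(BJ)/def2-SVP), the barrier in electronic energy above the reactant at its lowest located minimum in the gas phase reads 33.8 kcal/mol at B3LYP-D3(BJ)/def2-SVP, 35.9 kcal/mol at B3LYP/6-31G(d), 37.0 kcal/mol at M06-2X/6-311+G(d,p), 36.7 kcal/mol at ωB97X-D/6-311+G(d,p) and 37.4 kcal/mol at ωB97M-V/def2-TZVP. The blind forecast of 38.0 kcal/mol for the barrier in electronic energy above the reactant at its lowest located minimum at ωB97M-V/def2-TZVP//B3LYP-D3(BJ)/def2-SVP in the gas phase lies 0.6 kcal/mol over the calculated value and counts as a hit.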